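Which groups sit on the reacting atoms in `[CH:8]#[CH:3].C1CO[BH:7]O1>>C1CO[B:7]([CH:8]=[CH2:3])O1`? The alkyne `[CH:8]#[CH:3]` is ethyne: C8 and C3 are joined by a triple bond, and each bears one hydrogen and no other substituent. The borane `[BH:7]1OCCO1` has its boron, B7, in a five-membered ring with two oxygens and two methylene carbons. B7 bears both ring oxygens and the hydrogen H7.

As drawn, from left to right, this step is a hydroboration of an alkyne by a free monomeric borane, boron and hydrogen adding to one side over four centres.

Which bonds change between the named atoms? C8-B7 forms and C3-H7 forms, while B7-H7 breaks. C8-C3, a triple bond in the alkyne, drops to a double bond.

What is new in the product `[CH2:3]=[CH:8][B:7]1OCCO1`? B7 now bears a vinyl group in place of H7, and C3 bears two hydrogens, the former H7 among them.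

One level throughout, B3LYP-D3(BJ)/def2-SVP, geometries and harmonic frequencies included; 298.15 K, ideal gases at 1 atm each; in this class two molecules meet at the saddle point; each barrier is taken from the separated molecules. To the electronic barrier are added the changes in zero-point energy and thermal enthalpy and the entropy term, which is minus the temperature times the change in entropy.

This step's barrier is 33.5 kcal/mol in electronic energy and 43.7 kcal/mol in free energy: a correction of +10.2 kcal/mol. Taken alone the entropy term amounts to +10.9 kcal/mol; joining two freely moving molecules into one unit at the saddle point trades translation and rotation for vibration.

Counted over 76 of the class's steps, the correction has a median of +13.5 kcal/mol; the middle four fifths reach from +10.9 kcal/mol to +14.5 kcal/mol; the step told here lies under that range.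

With only the electronic barrier of a further step in hand: add 13.5 kcal/mol, keep 2.6 kcal/mol as margin; at least four of five counted steps lay inside. On this step the rule predicts 47.0 kcal/mol, the calculation finds 43.7 kcal/mol, 3.3 kcal/mol away, outside the margin.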